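`CC(=O)[C@:9]1([Se@@:4](C)=[O:1])CCCC[CH2:7]1`

Which bonds get made and broken among H7, O1, C7, C9 and Se4 in `CC(=O)[C@:9]1([Se@@:4](C)=[O:1])CCCC[CH2:7]1>>CC(=O)[C:9]1=[CH:7]CCCC1.C[Se:4][OH:1]`? The step drawn here, read from left to right, is a selenoxide syn elimination. One bond is made, H7-O1, and two are broken, H7-C7 and C9-Se4. The reactant, `CC(=O)C1([Se@@](C)=O)CCCCC1`, is a single molecule built on a six-membered carbon ring. C9 is a ring carbon that bears an acetyl group and the selenium of a methyl selenoxide group, Se4. O1 is the oxygen on Se4, drawn with a double bond. C7 is the ring methylene next to C9, and H7 is one of its two hydrogens. Se4 and C9 both carry stereo marks in the drawing. Counting through the bonds that change, H7, O1, Se4, C9 and C7 make up a ring of five atoms at the transition state. C7-C9 rises to a double bond, and Se4-O1 drops to a single bond. The product side holds two separate molecules. One is `CC(=O)[C:9]1=[CH:7]CCCC1`, a cyclohexene with the acetyl group on the alkene carbon C9 and one hydrogen left on C7. The other is `C[Se:4][OH:1]`, methaneselenenic acid, a small molecule with its selenium, Se4, bonded to a methyl group and a hydroxyl oxygen, O1. Everything here is at B3LYP-D3(BJ)/def2-SVP in the gas phase, the geometries and harmonic frequencies too; throughout this class one molecule becomes two; the two reaction energies told here are taken between the separate, relaxed molecules of the two sides, as the product side's energy less the reactant side's. This step's reaction energy: 2.4 kcal/mol in electronic energy, 0.1 kcal/mol with zero-point energy; the correction is -2.3 kcal/mol. Zero-point energy is what vibrations hold even at absolute zero; two molecules made from one have fewer vibrations together than the one had. Leaving the class aside and counting all 8,144 computed steps in which one molecule becomes two, none larger than 24 non-hydrogen atoms, the middle one of the corrections is -3.8 kcal/mol; four in five stay between -5.0 kcal/mol and -2.4 kcal/mol; a step of an unknown class can go by this: take 3.8 kcal/mol off its electronic reaction energy, give or take 1.4 kcal/mol. The 106 steps counted for this class have their median correction at -2.3 kcal/mol, and four in five of the corrections lie between -2.7 kcal/mol and -1.9 kcal/mol; this step lies inside that range. The finer rule puts the reaction energy with zero-point energy of a further step of the class at its electronic reaction energy less 2.3 kcal/mol, margin 0.4 kcal/mol, as far as that range reaches from the median; what the margin covers is the correction's spread, not the error of a reaction energy. For this step the coarser estimate is -1.4 kcal/mol, the computed value 0.1 kcal/mol: 1.5 kcal/mol away, outside the coarser rule's margin of 1.4 kcal/mol. With the class's median, 2.4 kcal/mol less 2.3 kcal/mol, the estimate for this step, 0.1 kcal/mol, meets the computed value to the tenth; on this step the class's rule is the closer of the two.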